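`C#[C:4][CH:5](C[C:6](O)=[O:3])[NH2:1]`

On C5 sit the amino group with N1, the ethynyl group through C4, one hydrogen and a methylene arm that ends in the carboxylic acid at C6, whose carbonyl oxygen is O3; the step as drawn is `C#[C:4][CH:5](C[C:6](O)=[O:3])[NH2:1]>>[H]/[N:1]=[CH:5]/C[C:6](O)([OH:3])[C:4]#C`. The steps of one class all share one pattern of changing bonds between the same elements; in this step a carbon-carbon bond forms, a hydrogen-oxygen bond forms, a carbon-carbon bond breaks, a hydrogen-nitrogen bond breaks, a carbon-nitrogen single bond becomes a double bond and a carbon-oxygen double bond becomes a single bond; the members are steps that start from one molecule, taken from a public data set and computed anew. The class takes in which changing bonds share an atom and leaves out all else in a structure; in size the members go up to 10 non-hydrogen atoms.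

The reactant is one neutral open-chain amino acid with a terminal alkyne, and H1 is one of the two hydrogens on N1. C5 and C6 stand one methylene apart in it, with no direct bond between them and C4 attached only to C5. Across the step C4 changes partner: C5-C4 breaks and C6-C4 forms. H1 changes partner as well: N1-H1 breaks and O3-H1 forms. C5-N1 rises to a double bond, and C6-O3 drops to a single bond. At the saddle point the reacting atoms C4, C5, N1, H1, O3 and C6 form a ring of six atoms. New in the product are an imine, with N1 bearing one hydrogen and C5 bearing one hydrogen and the methylene, and a carbon C6 bearing two hydroxyl groups, the ethynyl group and the methylene.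

Barriers from the minimum at the reactant end of the path, in electronic energy, in the gas phase, on geometries optimised at B3LYP-D3(BJ)/def2-SVP. +2.3 kcal/mol: by so much this step's barrier moves from B3LYP-D3(BJ)/def2-SVP, 67.0 kcal/mol, to ωB97M-V/def2-TZVP, 69.3 kcal/mol. Among the 60 steps of its class computed alike the median move is +4.8 kcal/mol; between +2.3 kcal/mol and +8.0 kcal/mol lie eight of ten: this step lies at the lower edge of that span. The rule to carry over to a next step of this class computed alike: barrier at B3LYP-D3(BJ)/def2-SVP plus the class's median gives the barrier at ωB97M-V/def2-TZVP, within 3.2 kcal/mol for eight of ten or more of the steps counted. On this step itself the barrier at B3LYP-D3(BJ)/def2-SVP lies 2.3 kcal/mol from the one at ωB97M-V/def2-TZVP; the median added brings it to 71.8 kcal/mol, 2.5 kcal/mol away: within the allowance; on this step the median added makes the miss larger, not smaller. This step is one of the 60 steps counted.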